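I read the groups off the drawing first: `c1ccc([CH:3]=[N+:6]=[N-:1])cc1.C/[CH:4]=[CH:8]\C=O>>C[C@H:4]1[C@H:3](c2ccccc2)[N:6]=[N:1][C@H:8]1C=O`. A phenyl ring sits on C3, the carbon end of the diazo unit, and N1 is the nitrogen end. In the other molecule a methyl group sits on C4 and an aldehyde group sits on C8. C4 and C8 are joined by a double bond. I commit to the changes. C3-C4 forms. N1-C8 forms. C3-N6 drops to a single bond, and C4-C8 drops to a single bond. The product ring holds five atoms: C3, C4, C8, N1 and N6.

As drawn, from left to right, this step is a 1,3-dipolar cycloaddition of a diazo compound to an alkene.

Now the height of the climb. The forecaster reasoned that the phenyl ring spreads charge at the saddle point. The aldehyde group should lower the acceptor orbital of the alkene. The methyl group on C4 should add some cost as C3 approaches with its phenyl ring. Dispersion should give some energy back as that ring passes over the other molecule. The forecaster judged these effects together and fixed on one figure for the barrier.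

Then the overall energy. The forecaster reasoned that two strong new sigma bonds and a nitrogen-nitrogen pi bond, which it mistook for a gain although the diazo compound already has that pi bond, should outweigh the lost carbon-carbon pi bond and part of the delocalization of the dipole. It thought that the cis alkene should help a little.

Now I want numbers. Unless the sentence names something else, read every energy as electronic energy at ωB97M-V/def2-TZVP on geometries from B3LYP-D3(BJ)/def2-SVP in the gas phase and every barrier as measured from the separated molecules. The saddle point comes out with a barrier of 10.8 kcal/mol in electronic energy above the separated molecules at ωB97M-V/def2-TZVP//B3LYP-D3(BJ)/def2-SVP in the gas phase. The blind forecast of 12.0 kcal/mol for the barrier in electronic energy above the separated molecules at ωB97M-V/def2-TZVP//B3LYP-D3(BJ)/def2-SVP in the gas phase turned out 1.2 kcal/mol too high, which counts as a hit.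

I keep the same geometries and change the method. The barrier in electronic energy above the separated molecules in the gas phase, always with the saddle point and the minima on both sides as optimised at B3LYP-D3(BJ)/def2-SVP, comes to 8.1 kcal/mol at B3LYP-D3(BJ)/def2-SVP, 14.8 kcal/mol at B3LYP/6-31G(d), 9.3 kcal/mol at M06-2X/6-31G(d), 10.3 kcal/mol at ωB97X-D/6-311+G(d,p) and 10.8 kcal/mol at ωB97M-V/def2-TZVP. I take each one against the level that made the geometries, one at a time. Set against B3LYP-D3(BJ)/def2-SVP, B3LYP/6-31G(d)//B3LYP-D3(BJ)/def2-SVP raises the barrier, counted from the separated molecules, by 6.7 kcal/mol; both barriers are in electronic energy in the gas phase. Then set against B3LYP-D3(BJ)/def2-SVP, M06-2X/6-31G(d)//B3LYP-D3(BJ)/def2-SVP raises the barrier, counted from the separated molecules, by 1.2 kcal/mol; both barriers are in electronic energy in the gas phase. And then set against B3LYP-D3(BJ)/def2-SVP, ωB97X-D/6-311+G(d,p)//B3LYP-D3(BJ)/def2-SVP raises the barrier, counted from the separated molecules, by 2.2 kcal/mol; both barriers are in electronic energy in the gas phase.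

Next I change the surroundings. At B3LYP-D3(BJ)/def2-SVP, in electronic energy, a conductor-like polarizable continuum model of toluene in place of the gas phase moves the barrier, counted from the separated molecules, by 0.1 kcal/mol: the two values count as about the same, and at B3LYP-D3(BJ)/def2-SVP, in electronic energy, the SMD (solvation model based on density) continuum model of toluene in place of the gas phase moves the barrier, counted from the separated molecules, by 0.3 kcal/mol: the two values count as about the same. Then I try the other solvent. At B3LYP-D3(BJ)/def2-SVP, in electronic energy, a conductor-like polarizable continuum model of acetonitrile in place of the gas phase moves the barrier, counted from the separated molecules, by 0.2 kcal/mol: the two values count as about the same, and at B3LYP-D3(BJ)/def2-SVP, in electronic energy, the SMD (solvation model based on density) continuum model of acetonitrile in place of the gas phase moves the barrier, counted from the separated molecules, by 0.2 kcal/mol: the two values count as about the same.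

Where does the step lead? I note a reaction energy of -15.0 kcal/mol in electronic energy between the minima at the two ends of the path at B3LYP-D3(BJ)/def2-SVP in the gas phase. The path shows a reaction energy of -25.0 kcal/mol in electronic energy between the minima at the two ends of the path at ωB97M-V/def2-TZVP//B3LYP-D3(BJ)/def2-SVP in the gas phase. The step has a reaction energy of -32.4 kcal/mol in electronic energy between the separate, relaxed molecules of the two sides at ωB97M-V/def2-TZVP//B3LYP-D3(BJ)/def2-SVP in the gas phase. The blind forecast of -38.0 kcal/mol for the reaction energy in electronic energy between the separate, relaxed molecules of the two sides at ωB97M-V/def2-TZVP//B3LYP-D3(BJ)/def2-SVP in the gas phase turned out 5.6 kcal/mol too low.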